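`[Pd+:1]<-1<-2([c:2]3c(cc(NC(=O)Nc4cccc5[nH]ccc54)cc3)C(F)(F)F)(<-[P:4](C)(C)c3c([P:6]1(C)C)cccc3)<-[CH:5](=[CH2:3]2)C#N`

The aryl group you ask about is bonded to Pd1 through C2. Its benzene ring carries a trifluoromethyl group on the carbon beside C2 and, further round, a urea whose other nitrogen is attached to the benzene ring of an indole. The second organic partner on Pd1 is an alkene, C5-C3, with a cyano group on C5 and a methylene group at C3. Here is the step: `[Pd+:1]<-1<-2([c:2]3c(cc(NC(=O)Nc4cccc5[nH]ccc54)cc3)C(F)(F)F)(<-[P:4](C)(C)c3c([P:6]1(C)C)cccc3)<-[CH:5](=[CH2:3]2)C#N>>[Pd+:1]<-12<-3(<-[cH]4[c:2]3([CH2:3][C@@H:5]2C#N)c(cc(c4)NC(=O)Nc2c3cc[nH]c3ccc2)C(F)(F)F)<-[P:6](C)(C)c2ccccc2[P:4]1(C)C`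

The step is an insertion of an alkene into a bond between cationic palladium and an aryl carbon. P4 and P6 each carry a pair of methyl groups and a carbon of one benzene ring, and together with Pd1 these atoms complete a ring. The ligands of Pd1 at the start include bis(dimethylphosphino)benzene. The energies and geometries stem from OrbMol v2, a neural network potential. In the end drawing C3 is a methylene group between C2 and C5, and C5 keeps its cyano group and is bonded to Pd1. As drawn, C2-C3 forms, Pd1-C3 breaks, Pd1-C2 loosens, C5-C3 drops from a double to a single bond and Pd1-C5 goes from a dative to a single bond. This is one step of the cycle, from a complex treated as formed. The complex is a singly charged cation, treated without a counterion.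

Some things stay open in the drawing. Which atoms stand opposite each other on Pd1? On Pd1, C2 lies opposite P4 at the start and C5 opposite P6 at the end, and no rearranged form was examined. How does the alkene lie before the new bond starts? At the start the alkene already lies near the plane of the other ligands, and the cost of turning it from an upright form is not counted. And what becomes of the aryl ring once C2 has its new partner? At the end the ring that moved is held side-on by Pd1, through C2 and a neighbouring carbon, drawn as two arrows.

Now take the shape at the three points, starting with the bond being made. In the first minimum C2-C3 is 2.65 Å, at the transition state 2.05 Å, in the second minimum 1.52 Å. The bond of the alkene comes next. In the first minimum C5-C3 is 1.36 Å, at the transition state 1.43 Å, in the second minimum 1.53 Å. Then come the contacts between the metal and the carbons that move. In the first minimum Pd1-C2 is 2.07 Å, at the saddle point 2.13 Å. In the first minimum Pd1-C3 is 2.35 Å, at the transition state 2.33 Å, in the second minimum 2.78 Å. Pd1-C5 goes from 2.15 Å at the saddle to 2.09 Å in the second minimum. The phosphorus atoms complete the picture. Pd1-P4 stands at 2.29 Å at the transition state, against 2.36 Å in the first minimum and 2.24 Å in the second minimum. At the saddle point Pd1-P6 reads 2.29 Å; it is 2.26 Å in the first minimum and 2.35 Å in the second minimum.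

OrbMol v2 aims to copy ωB97M-V/def2-TZVPD, and a small network taught at that level on like steps corrected its electronic energies. Here are the energies, in order. Gas-phase electronic energy is meant, measured from the first minimum, save where noted. This step has a barrier of 5.8 kcal/mol in electronic energy. A single starting conformer stands behind the barrier. The step then takes 5.9 kcal/mol as the free energy of activation at 298 K and one atmosphere (low modes treated after Grimme). Thermal terms come from the uncorrected potential. The end lies 24.5 kcal/mol below the start in electronic energy. In free energy at 298 K the end lies at -23.2 kcal/mol against the start. From there the end faces a barrier of 30.3 kcal/mol in electronic energy for the way back.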